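`CC(C)[N:4]=[N+:6]=[N-:9].Clc1cccc([C:2]#[N:3])c1`

One position varies in this series: the group on N4. Four groups are tried there: isopropyl, 4-chlorophenyl, ethyl and methoxymethyl. The isopropyl member as drawn: `CC(C)[N:4]=[N+:6]=[N-:9].Clc1cccc([C:2]#[N:3])c1>>CC(C)[n:4]1[n:6][n:9][n:3][c:2]1-c1cccc(Cl)c1`. The azide `CC(C)N=[N+]=[N-]` meets the nitrile `N#Cc1cccc(Cl)c1`, and that nitrile is the partner in all four members.

What they share, then. The azide chain runs N4, N6, N9, with the group on N4, a formal positive charge on N6 and a formal negative charge on N9. The nitrile brings C2 and N3, joined by a triple bond, and C2 is attached to a benzene ring with chlorine meta to the cyano group. Two bonds form in every member: N4-C2 and N9-N3. The product ring holds five atoms, in the sequence N4, N6, N9, N3, C2.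

The other three azides are `[N-:9]=[N+:6]=[N:4]c1ccc(Cl)cc1`, `CC[N:4]=[N+:6]=[N-:9]` and `COC[N:4]=[N+:6]=[N-:9]`. The varied group sits directly on a reacting atom: in each product it stays on N4, next to C2, and C2 carries the chlorinated ring. As drawn, the members fall into two sets. In isopropyl, ethyl and methoxymethyl, N4 is bonded to a saturated carbon, and methoxymethyl also has an oxygen on that carbon. In 4-chlorophenyl, N4 is bonded to a carbon of a benzene ring, with chlorine para to it.

Open questions for later me: how high is the barrier for each group, does the reaction energy go along with it, and what do the new bonds and N4 look like at the transition state?

Unless the sentence names something else, read every energy as electronic energy at ωB97M-V/def2-TZVP on geometries from B3LYP-D3(BJ)/def2-SVP in the gas phase and every barrier as measured from the separated molecules. Barriers first. In rising order of the barrier in electronic energy above the separated molecules at ωB97M-V/def2-TZVP//B3LYP-D3(BJ)/def2-SVP in the gas phase: the methoxymethyl member, 23.7 kcal/mol, and the ethyl member, 24.3 kcal/mol, and the isopropyl member, 24.3 kcal/mol, about the same; the 4-chlorophenyl member, 25.6 kcal/mol.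

Does the reaction energy go along with the barrier? In rising order of the reaction energy in electronic energy between the separate, relaxed molecules of the two sides at ωB97M-V/def2-TZVP//B3LYP-D3(BJ)/def2-SVP in the gas phase: the ethyl member, -34.7 kcal/mol, and the methoxymethyl member, -34.7 kcal/mol, and the isopropyl member, -34.3 kcal/mol, about the same; the 4-chlorophenyl member, -30.5 kcal/mol.

Now a geometry question: how long is the forming N9-N3 at the transition state? In rising order of the length of N9-N3 at the transition state: the 4-chlorophenyl member, 2.01 Å; the ethyl member, 2.10 Å, and the methoxymethyl member, 2.10 Å, and the isopropyl member, 2.12 Å, about the same.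

Next, how far has each new bond come? The charges are IAO charges and the bond orders are of Wiberg's kind, in the IAO basis, at B3LYP-D3(BJ)/def2-SVP. The transition state is early in all four members. I keep the two bonds of each member side by side in these notes. N4-C2 has made 33% of its change in bond order at the transition state of the isopropyl member, and N9-N3 has made 26% of its change in bond order. Then the ethyl case: N4-C2 has made 32% of its change in bond order at the transition state of the ethyl member, and N9-N3 has made 27% of its change in bond order. For methoxymethyl, N4-C2 has made 34% of its change in bond order at the transition state of the methoxymethyl member, and N9-N3 has made 28% of its change in bond order. The aryl azide gets its own line: N4-C2 has made 32% of its change in bond order at the transition state of the 4-chlorophenyl member, and N9-N3 has made 32% of its change in bond order. At the transition state of the 4-chlorophenyl member, N4-C2 and N9-N3 are about equally far along.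

One quantity remains: the charge on the atom that bears the group. The calculation has N4 with a charge of -0.22 e at the transition state of the methoxymethyl member and N4 with a charge of -0.19 e at the transition state of the isopropyl member. Beside them stand N4 with a charge of -0.19 e at the transition state of the ethyl member and N4 with a charge of -0.17 e at the transition state of the 4-chlorophenyl member.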